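`C[C@@:6]1(c2ccncc2)[CH2:2][CH:7]=[N:4]1>>C/[C:6](c1ccncc1)=[N:4]\[CH:7]=[CH2:2]`

`COc1ccc([C@@:6]2(C)[CH2:2][CH:7]=[N:4]2)cc1>>COc1ccc(/[C:6](C)=[N:4]/[CH:7]=[CH2:2])cc1`

As drawn, from left to right, either reaction is a four-electron ring opening of a 1-azetine.

The single change in constitution between the two structures is the aryl group on C6: the 4-pyridyl member carries a pyridine ring there, joined through the carbon opposite its ring nitrogen, and the 4-methoxyphenyl member carries a benzene ring with a methoxy group opposite the point of attachment. Everything else in the drawing is shared, except that the two starting materials have opposite handedness at C6, which does not affect the barriers. Each starting material is a ring of four atoms, three carbons and one nitrogen, with a carbon-nitrogen double bond inside the ring. Going round it, the quaternary carbon C6 is bonded to the methylene carbon C2, C2 to C7, C7 to N4 by the double bond, and N4 back to C6. C6 also holds a methyl group. The changed group therefore sits directly on an atom that loses a bond. In both reactions one bond breaks, C2-C6, and the ring opens there. C2-C7 rises to a double bond, N4-C6 rises to a double bond, and C7-N4 drops to a single bond. Each product is an open chain in which N4 carries a vinyl group built from C7 and C2. C6 is now an imine carbon and keeps its methyl group and its aryl group.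

Electronic energy and the level B3LYP-D3(BJ)/def2-SVP hold for every barrier here; both media are asked on one set of geometries, optimised in the gas phase; a barrier means, for both members, the height above the reactant at its lowest located minimum; a gap is called only where it is larger than 1.0 kcal/mol.

In the gas phase the calculation gives 31.6 kcal/mol for the 4-pyridyl member and 29.2 kcal/mol for the 4-methoxyphenyl member; the 4-methoxyphenyl member's is the lower by 2.4 kcal/mol.

The 4-pyridyl member comes to a barrier of 32.3 kcal/mol in a conductor-like polarizable continuum model of acetonitrile, the 4-methoxyphenyl member to one of 29.4 kcal/mol; the gap is 2.9 kcal/mol, and the lower barrier is the 4-methoxyphenyl member's.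

The 4-pyridyl member's barrier moves by +0.7 kcal/mol from the gas phase to the conductor-like model of acetonitrile, the 4-methoxyphenyl member's by +0.2 kcal/mol; taken as the 4-methoxyphenyl member's barrier less the 4-pyridyl member's, the gap is -2.4 kcal/mol in the gas phase and -2.9 kcal/mol in the conductor-like model of acetonitrile, a move of 0.5 kcal/mol.

For the 399 pairs counted in this class, which 336 reactions make up, barriers move by 0.4 kcal/mol in the median, gaps by 0.4 kcal/mol, each taken without its sign; in eight of ten pairs the gap moves by 0.9 kcal/mol at most; the order that is called in the gas phase, in 266 pairs, stands in the conductor-like model of acetonitrile in 248, is turned round in none and is too close to call in 18; this pair is among those counted.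

Where a further pair of the class comes in, the gap in the conductor-like model of acetonitrile is estimated as the gap in the gas phase, plus or minus 0.9 kcal/mol in eight cases of ten; a single barrier moves no further here than a gap: 0.4 kcal/mol in the median against 0.4 kcal/mol; none of these numbers says how accurate the continuum model is.

Here the gap moves by 0.5 kcal/mol and so lies within the 0.9 kcal/mol that eight of ten keep; the pair's order holds: the 4-methoxyphenyl member has the lower barrier in the gas phase and in the conductor-like model of acetonitrile.

How often such an estimate holds was counted on some computed cases of the class; for further cases it may hold less often.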